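How high is the barrier to the one new bond in this reaction?

The reaction as drawn: `[CH:6](CN(C(c1occc1C)=O)c1[c:3]c(c(cc1C)N1C(=O)c2c(C1=O)c(Cl)ccc2)F)=[CH2:9]>>O=C(N1c2[c:3]([C@@H:6](C1)[CH2:9])c(F)c(cc2C)N1C(c2c(C1=O)c(Cl)ccc2)=O)c1occc1C`. Read left to right, the step is a five-membered ring closure by an aryl radical onto an allyl group.

What can be read from the drawing alone? C3 is a ring carbon of the aryl group, and it carries no hydrogen in the reactant: it is the radical centre. One neighbour of C3 bears the fluorine, and the other bears the amide nitrogen. That nitrogen carries the furan carbonyl group and the allyl group, whose inner alkene carbon is C6 and whose terminal carbon is C9. C6-C3 forms, and C9-C6 drops to a single bond. No bond breaks as drawn. In the product, the unpaired electron stands on C9, a methylene end outside the new ring.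

Two geometric matters need checking. How near are C3 and C6 in the transition structure? And how much has the alkene bond stretched there?

The optimised transition state has C6-C3 measuring 2.33 Å at the saddle point and C9-C6 at 1.34 Å at the saddle point. For comparison, the double bond of the allyl group shows C9-C6 of length 1.32 Å in the path's first minimum. On the other side stand C6-C3 at 1.52 Å at the path's product end and C9-C6 at 1.48 Å at the end of the path.

Lengths carry no energy, and only an energy answers the opening question. For the energies, gas-phase free energy (298 K, 1 atm, Grimme's treatment of low modes) is meant, measured from the starting minimum. The neural network potential OrbMol v2 yielded both energies and geometries.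

The ring closure comes out with a 2.3 kcal/mol barrier. And where does the step finish? The calculation assigns it a reaction energy of -33.8 kcal/mol, between the two end minima. A single initial conformer stands behind the barrier. The potential was trained to match ωB97M-V in def2-TZVPD.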